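`[H]/N=C/[CH:6]=[CH2:9].C=[CH:8][CH3:2]`

Straight off the drawing: C6 carries the imine carbon, and C8 carries a terminal methylene and C2, in `[H]/N=C/[CH:6]=[CH2:9].C=[CH:8][CH3:2]>>C=[C:8]=[CH2:2].[H]/N=C/[CH2:6][CH3:9]`. Its class: steps of two public data sets, computed anew, in which bonds between the same elements form, break and change their order in the same pattern.

The first molecule, `[H]/N=C/[CH:6]=[CH2:9]`, is a vinyl group on an imine carbon, with a hydrogen on the imine nitrogen. C6 is the inner vinyl carbon: it bears one hydrogen and the imine carbon, and it is double-bonded to C9, a terminal methylene carbon with two hydrogens. The nitrogen is two bonds away from C6. The partner, `C=[CH:8][CH3:2]`, is propene. C8 is its inner alkene carbon: it bears H8, is double-bonded to an unlabelled methylene carbon and is single-bonded to C2. C2 is the methyl carbon, and H2 is one of its three hydrogens. Only carbon and hydrogen sit on C2, C8 and C9.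

Now the changes. Two hydrogens pass from propene to the vinyl unit, and no other atom crosses between the molecules. C8-H8 breaks and H8-C6 forms. C2-H2 breaks and H2-C9 forms. C2-C8 rises to a double bond, and C6-C9 drops to a single bond. At the transition state the reacting atoms form a ring of six atoms, running C6, H8, C8, C2, H2, C9 and back to C6.

What is new on the product side: `C=[C:8]=[CH2:2]`, allene, has C8 double-bonded to both of its carbon neighbours with no hydrogen left on it, and C2 is now a methylene carbon. In `[H]/N=C/[CH2:6][CH3:9]`, C6 is a methylene carbon bearing the former H8, and C9 is a methyl carbon bearing the former H2.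

Barriers from the separated molecules, in electronic energy, in the gas phase, on geometries optimised at B3LYP-D3(BJ)/def2-SVP. This step's barrier reads 55.3 kcal/mol at B3LYP/def2-SVP and 50.3 kcal/mol at B3LYP-D3(BJ)/def2-SVP, a move by -5.0 kcal/mol. The 71 steps of its class computed alike show -5.7 kcal/mol in the median for that change, eight of ten between -6.9 kcal/mol and -4.7 kcal/mol: this step lies inside that span. For a next step of this class computed alike: add the class's median to the barrier at B3LYP/def2-SVP and allow for 1.2 kcal/mol: in eight of ten or more of these steps the sum lay that near the barrier at B3LYP-D3(BJ)/def2-SVP. For this step too the sum came within the allowance: 49.6 kcal/mol, 0.7 kcal/mol from its barrier at B3LYP-D3(BJ)/def2-SVP; with nothing added the two barriers lie 5.0 kcal/mol apart; this step is one of the 71 steps counted.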